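We start from the groups on the reacting atoms in `CC(=O)[C:2]#[N+:8][N-:3]C.C/[N:5]=[CH:4]/CCC#N>>CC(=O)[C:2]1=[N:8][N:3](C)[C@@H:4](CCC#N)[N:5]1C`. Partner A is `C[N-:3][N+:8]#[C:2]C(C)=O`, which bears C2, N3 and N8, and partner B is `C/[N:5]=[CH:4]/CCC#N`, which bears C4 and N5. An acetyl group sits on C2 and a methyl group sits on N3. N8 is bonded to both of these atoms and carries the formal positive charge, while N3 carries the formal negative charge. In partner B, N5 bears a methyl group, and C4 bears a hydrogen and a chain of two methylene units that ends in a cyano group.

The step drawn here, read from left to right, is a 1,3-dipolar cycloaddition of a nitrile imine to an imine.

Let us read the bond changes off the drawing. Two bonds form, C2-N5 and N3-C4, and a five-membered ring closes through C2, N8, N3, C4 and N5. N5-C4 drops to a single bond, and C2-N8 is drawn as a double bond in the product. That leaves several questions for the board. Do the two new bonds form in one event, or does an intermediate lie between them? Which of them has come further at the saddle point? Which partner gives electrons to the other? How high is the climb, and where does the step end?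

We take the shape of the path now. The path runs in two stages through a single transition state, with no minimum between them. At that saddle point the reacting atoms form a ring of five atoms, and the calculation finds a single imaginary frequency of 234i cm-1. For the two new contacts we read 2.12 Å for C2-N5 and 2.67 Å for N3-C4 at the transition state. The product end of the path has C2-N5 at 1.42 Å at the product end of the path and N3-C4 at 1.47 Å.

Now we ask how far each bond has travelled. By bond order is meant the Wiberg bond order in the IAO basis, by charge the IAO charge. At the saddle point we have C2-N5 with a bond order of 0.27 at the transition state and N3-C4 with a bond order of 0.09. C2-N5 has covered 25% of the way to its product bond order, and N3-C4 has covered 8% of the way to its product bond order. Along the path C2-N5 changes before N3-C4. Of the bonds already present, the imine bond stands with N5-C4 with a bond order of 1.80 at the transition state. Where between the two ends does this point lie? The transition state is early.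

Next we follow the electrons. Partner B has given up 0.12 e of charge at the transition state, and partner A has taken up 0.12 e of charge at the transition state. Energies enter from here on. Unless something else is named, an energy here is an electronic energy at B3LYP-D3(BJ)/def2-SVP in the gas phase and a barrier is counted from the complex of the two partners. Turning to the frontier orbitals, the gap from the HOMO of partner A to the LUMO of partner B, 6.0 eV, is larger than the gap from the HOMO of partner B to the LUMO of partner A, 5.6 eV.

That brings us to the height of the step. For the climb to the saddle point we have a barrier that comes to 6.8 kcal/mol above the complex of the two partners, in electronic energy at B3LYP-D3(BJ)/def2-SVP in the gas phase. At the end of the step stands a reaction energy of -47.0 kcal/mol between the minima at the two ends of the path, in electronic energy at B3LYP-D3(BJ)/def2-SVP in the gas phase.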